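Looking at `C=C(C)/C(O)=C/N` and `CC`, the forecaster thought of a group transfer, with a saturated carbon-hydrogen bond adding across the two termini of a conjugated diene. My own bookkeeping, read off the labelled reaction `C[C:6](=[CH2:1])/[C:3](O)=[CH:4]/N.C[CH3:5]>>C[C:6]([CH3:1])=[C:3](O)[CH:4](N)[CH2:5]C`, comes next. C1-H5 forms, C4-C5 forms, and C5-H5 breaks. In the reactant C1-C6 is drawn double and in the product it drops to a single bond. C4-C3 also drops to a single bond. C3-C6 rises to a double bond. The reacting atoms C1, C6, C3, C4, C5 and H5 make a ring of six at the transition state, and the product side is one molecule, `CCC(N)C(O)=C(C)C`.

Now the forecaster's reasoning on the barrier. The forecaster reasoned that ethane offers no pi system and no weakened carbon-hydrogen bond. It reasoned that the hydrogen would have to be pulled from an unactivated saturated carbon while that same carbon would be building its bond to the diene terminus. In the forecaster's view the amino group should make its carbon a poor acceptor for an incoming alkyl carbon. The forecaster thought the hydroxyl group would mainly help the product alkene. The forecaster concluded that the barrier should be high despite a favourable energy balance.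

On geometry, the forecaster argued that the hydrogen would be handed between two carbons of like character in a reaction that gives off energy. It reasoned that the hydrogen should therefore sit closer to the carbon it leaves than to the carbon it joins. Overall the forecaster pictured a central transition state.

Now the calculation, geometry before energies. The saddle point shows 1.23 Å for C1-H5 and 2.67 Å for C4-C5 and 1.64 Å for C5-H5 at the transition state. A note on terms: by bond order is meant the Wiberg bond order in the IAO basis, by charge the IAO charge, at B3LYP-D3(BJ)/def2-SVP on the data set's geometries. For the hydrogen's two bonds the calculation gives a bond order of 0.65 for C1-H5 at the transition state and a bond order of 0.30 for C5-H5. On the new carbon-carbon bond: the bond order of C4-C5 at the transition state, 0.26, is smaller than that of C1-H5, 0.65. On how far each has come: C1-H5 has made 69% of its change in bond order at the transition state, and C5-H5 has made 69% of its change in bond order. Next to these, C4-C5 has made 27% of its change in bond order. Averaged, the three forming and breaking bonds have made 55% of their change in bond order on average. Along the diene backbone the calculation gives a bond order of 1.21 for C1-C6, a bond order of 1.41 for C3-C6 and a bond order of 1.34 for C4-C3. For the charges at the carbon that gives up the hydrogen and on the hydrogen itself, the calculation gives a charge of -0.41 e on C5 and a charge of 0.14 e on H5.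

Convention for the energies: energies are given in electronic energy at B3LYP-D3/TZVP in the gas phase, unless something else is named, and a barrier is counted from the separate reactants, each as the data set optimised it on its own. The energies are the RGD1 data set's own, at B3LYP-D3/TZVP; the set assigned the saddle point to this reaction with a trained classifier and reports no path followed from it at a DFT level; bond orders and charges are ours, at B3LYP-D3(BJ)/def2-SVP on the data set's geometries. The calculation gives a barrier in electronic energy at B3LYP-D3/TZVP in the gas phase (above the separate reactants, each as the data set optimised it on its own) that comes to 50.4 kcal/mol. For the balance between the two sides it gives a reaction energy in electronic energy at B3LYP-D3/TZVP in the gas phase (between the molecules of the two sides, each as the data set optimised it on its own) that comes to -18.1 kcal/mol. For the way back it gives a 68.5 kcal/mol reverse barrier in electronic energy at B3LYP-D3/TZVP in the gas phase (above the product as the data set optimised it on its own).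

Verdicts, item by item. On the barrier: the blind forecast of 45.0 kcal/mol for the barrier in electronic energy at B3LYP-D3/TZVP in the gas phase (above the separate reactants, each as the data set optimised it on its own) lies 5.4 kcal/mol under the calculated value. On the look of the transition state: the blind forecast that the transition state would be central holds: this is a central transition state. On the forming bond to hydrogen: the blind forecast of 1.50 Å for C1-H5 at the transition state is 0.27 Å longer than the calculated value. On the breaking bond to hydrogen: the forecast of 1.30 Å for C5-H5 is 0.34 Å shorter than the calculated value.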